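Two reactions to compare: `COC[N:2]=[N+:4]=[N-:8].Fc1ccccc1[C:6]#[CH:9]>>COC[n:2]1[n:4][n:8][c:6](-c2ccccc2F)[cH:9]1` and `C=C[N:2]=[N+:4]=[N-:8].Fc1ccccc1[C:6]#[CH:9]>>C=C[n:2]1[n:4][n:8][c:6](-c2ccccc2F)[cH:9]1`.

The two reactions shown share their class: either one, taken from left to right as drawn, is a 1,3-dipolar cycloaddition of an azide to an alkyne.

Single change between the two: the group on N2 is methoxymethyl in the methoxymethyl member and vinyl in the vinyl member. The left-hand side of each has two molecules, an azide and an alkyne. The azide chain runs N2, N4, N8, drawn with a formal plus on N4 and a formal minus on N8. The alkyne is the same molecule in both members: a fluorobenzene ring carries the triple bond C9-C6 through C6, on the ring carbon next to the fluorine, and C9 bears a hydrogen. The right-hand side of each has one molecule, a triazole, which contains a five-membered ring with three nitrogens. Its ring atoms run N2, N4, N8, C6, C9 and back to N2. Two bonds are new on the right-hand side of both members: N2-C9 forms and N8-C6 forms. Nothing that links two labelled atoms is gone. C9-C6 is a triple bond on the left and a ring bond on the right, and N4-N8 is a ring bond on the right too. The two formal charges are absent from the triazole. On both sides, the changed group sits directly on N2, an atom with a new bond: at the end of the azide chain on the left, on the ring nitrogen bonded to C9 on the right. In the methoxymethyl member, a methylene carbon is bonded to N2 and carries the oxygen of the methoxy end. In the vinyl member, the carbon on N2 is double-bonded to a terminal methylene carbon.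

Neither the kind of energy nor the medium changes: each number is an electronic reaction energy in the gas phase; two reaction energies within 1.0 kcal/mol of each other are too close to call; otherwise the more negative one is named as the lower; right-hand side less left-hand side, taken between the separate, relaxed molecules of the two sides: that is either member's reaction energy; at neither level is a structure relaxed again: reactants and products stand as optimised at B3LYP-D3(BJ)/def2-SVP.

At B3LYP/def2-SVP the methoxymethyl member shows a reaction energy of -71.5 kcal/mol, the vinyl member one of -69.7 kcal/mol; the difference comes to 1.8 kcal/mol, and the lower value belongs to the methoxymethyl member.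

At B3LYP-D3(BJ)/def2-SVP the reaction energy of the methoxymethyl member is -77.5 kcal/mol and that of the vinyl member -75.2 kcal/mol; the two differ by 2.3 kcal/mol, with the methoxymethyl member the lower.

Subtracting the methoxymethyl member's reaction energy from the vinyl member's gives the energy of a formal exchange: the vinyl member's reaction forwards, the methoxymethyl member's backwards.

Putting B3LYP-D3(BJ)/def2-SVP in place of B3LYP/def2-SVP shifts the methoxymethyl member's reaction energy by -6.0 kcal/mol and the vinyl member's by -5.5 kcal/mol; that takes the difference from +1.8 kcal/mol to +2.3 kcal/mol: a change of 0.5 kcal/mol.

From 327 reactions of this class 420 pairs were formed and counted: 0.5 kcal/mol is the median size of a difference's change, 6.4 kcal/mol that of a reaction energy's shift; in eight pairs out of ten the change is 1.0 kcal/mol or less; 267 pairs can be ranked at B3LYP/def2-SVP, and at B3LYP-D3(BJ)/def2-SVP the ranking is unchanged in 229, reversed in 3 and lost, as too close, in 35; this pair is part of that count.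

On a further pair from this class, no correction is applied: the difference at B3LYP/def2-SVP is taken over at B3LYP-D3(BJ)/def2-SVP, and eight times out of ten that misses by 1.0 kcal/mol or less; the ranking is kept in 229 of 267 ranked pairs; the 0.5 kcal/mol of a difference compares with 6.4 kcal/mol for a reaction energy on its own: at least double; agreement between the two settings is counted; the accuracy of either level is a separate matter.

This pair's own difference changes by 0.5 kcal/mol between the two settings, within the rule's 1.0 kcal/mol; the ranking is the same both times: the methoxymethyl member lies lower at B3LYP/def2-SVP and at B3LYP-D3(BJ)/def2-SVP.

How often such an estimate holds was counted on some computed cases of the class; for further cases it may hold less often.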